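We begin with the groups that flank each moving bond, and first on the board goes compound P, `Oc1c2c(oc(c1-c1nc([NH2:3])[c:4]([c:10]([cH:6]1)-[c:7]1[c:9](ccc[c:5]1F)[Cl:8])[C:1]#[N:2])=O)cccc2`, where C10-C7 joins a pyridine ring to a benzene ring. Of the four atoms beside the axis of compound P, C5 bears a fluorine, C9 bears a chlorine, C4 bears a cyano group and C6 bears a hydrogen. Farther out, that pyridine ring carries an amino group and a hydroxycoumarin unit. Next we draw compound Q, `C(C)([CH3:14])(C)[c:12]1[n:18]([n:17]c(C(=O)NC(CO)(C)C)c1)-[c:13]1[c:15](cc(c[cH:11]1)F)F`, where N18-C13 joins a pyrazole ring to a benzene ring. Around N18-C13 of compound Q, N17 is bare, C12 bears a branched alkyl carbon, C11 bears a hydrogen and C15 bears a fluorine. The far side of the pyrazole ring holds an amide whose chain ends in a hydroxyl group. Then comes compound R, `[c:23]1([n:22]c2c(c([c:20]1[C:25]#N)N[C@H](C)C(O)=O)cc(cc2)F)-[c:26]1[cH:21]cc(c[c:24]1F)-c1c(cccc1)OCC`, where C23-C26 joins a quinoline ring to a benzene ring. Of the four atoms beside the axis of compound R, C20 bears a cyano group, N22 is bare, C24 bears a fluorine and C21 bears a hydrogen. An ethoxyphenyl group sits across the benzene ring from C26, and an amino acid unit hangs on the quinoline carbon beside C20. Each shows a rotation around the bond that joins two aromatic rings, through the flat form. How do these barriers rank? The structures and energies were taken from the neural network potential OrbMol v2. We walk through the passes in turn, starting with the pyridine case. In the flat form of compound P C4 lines up with C9, and C6 with C5. The twist of one ring against the other of compound P reads 7° at the top of the barrier, against about 75° in the starting form and about 75° in the final form. At the top of the barrier, where C4 of compound P meets C9, C1···Cl8 is down to 2.71 Å. The amino group sits on the carbon beside C4, and H3 is on its nitrogen, while N2 ends the cyano group. The contact H3···N2 of compound P goes from 2.8 Å in the starting form to 2.3 Å at the top of the barrier and to 2.8 Å in the final form. Now we move to the pyrazole case, where H14 belongs to a methyl group on the tertiary butyl substituent. Going through the plane brings C12 of compound Q past C11 and N17 past C15. The twist about N18-C13 of compound Q goes from about 90° in the starting form to 0° at the top of the barrier and to about 90° in the final form. Where C12 of compound Q passes C11, H14···H11 closes to 1.88 Å at the top of the barrier. Now we move to the quinoline case, where C25 is the cyano carbon. Going through the plane brings C20 of compound R past C21 and N22 past C24. The twist of one ring against the other of compound R moves from about 55° through 3° at the top of the barrier to about 55°. Where C20 of compound R passes C21, the nearest approach is C25···H21 at 2.15 Å. The potential stands in for ωB97M-V in def2-TZVPD. With the geometries on the board, we turn to the energies. Energies are gas-phase electronic energy, measured from the starting form. We write down a saddle point 28.8 kcal/mol above the start for compound P, and beside it a barrier of 15.1 kcal/mol for compound Q. We add a saddle point 6.9 kcal/mol above the start for compound R. One starting conformer of each molecule was followed. The end of compound P lies at 0.1 kcal/mol against the start, which counts as level. The end of compound Q lies at 0.0 kcal/mol against the start, which counts as level. The end of compound R lies at 0.7 kcal/mol against the start, which counts as level. Each molecule has one located saddle point here, and more may exist. Setting the barriers in a line answers our question. The barriers rise in the order compound R, compound Q, compound P. Before we put the pen down, we look at the drawings side by side once again. These are different molecules, so a gap in barrier need not come from the axis alone.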